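Question: for the reaction `FC(F)(F)[C:10]1=[C:9](c2ncco2)[C:7](=[O:2])[C:5](=[O:6])[O:3]1>>[O+:6]#[C-:5].FC(F)(F)[C:10](=[O:3])[C:9](c1ncco1)=[C:7]=[O:2]`, which bonds have to change, and how high is the barrier to this ring opening?

O3-C5 and C5-C7 have to break, and no bond between previously unconnected atoms has to form. These two are the bonds that hold C5 in the ring, so C5 departs with its oxygen O6 as carbon monoxide, drawn with a triple bond between C5 and O6.

The reactant is a five-membered lactone ring made up of O3, C5, C7, C9 and C10. C5 carries the carbonyl oxygen O6 and is bound to the ring oxygen O3. Next to it, C7 carries the carbonyl oxygen O2. C9 and C10 are joined by the ring double bond. C10 bears the trifluoromethyl group and O3, and C9 bears the oxazole ring, attached through the carbon between its nitrogen and its oxygen.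

What remains without C5 is an open chain. O3 stays on C10, and O3-C10 rises to a double bond, which gives a ketone carbon bearing the trifluoromethyl group. C9-C10 drops to a single bond. C7-C9 rises to a double bond, and C7 becomes the middle carbon of a ketene unit that runs from C9 through C7 to O2. C7-O2 is drawn double on both sides.

The bookkeeping balances as drawn: O3-C5, C5-C7 and the second bond of C9-C10 go, and a second bond at O3-C10, a second bond at C7-C9 and a third bond at C5-O6 come. The one reactant gives two products, and the only ring left in them is the oxazole. The remaining question is the height of the saddle point between these structures.

No structure was relaxed in a solvent: each number there rests on single points at the gas-phase geometries and is set against the gas phase; energies are electronic, at B3LYP-D3(BJ)/def2-SVP, the barrier counted from the minimum at the reactant end of the path; 0.5 kcal/mol or less counts as about the same. For this ring opening, the calculation gives a barrier of 27.2 kcal/mol in the gas phase. Acetonitrile raises the barrier by 1.9 kcal/mol in the conductor-like model and raises it by 3.1 kcal/mol in SMD. Toluene raises the barrier by 1.1 kcal/mol in the conductor-like model and raises it by 2.0 kcal/mol in SMD. Acetonitrile leaves the barrier 0.8 kcal/mol above where toluene leaves it, both in the conductor-like model. Charges are IAO charges. The labelled atoms are the ring atoms O3, C5, C7, C9 and C10 of the reactant as drawn and the carbonyl oxygens O2 and O6; at them O3-C5 and C5-C7 break, O3-C10 and C7-C9 rise to double bonds, C9-C10 drops to a single bond, and C5-O6 ends as the triple bond of carbon monoxide. Signs aside, the labelled atoms bear about as much charge at the transition state as at the reactant end of the path. In every 100 steps computed alike whose labelled atoms bear about as much charge, signs aside, at the transition state, acetonitrile in the conductor-like model lowers the barrier in 47, raises it in 18 and leaves it about the same in 35: this step belongs to the 18 with the higher barrier; in SMD acetonitrile raises this step's barrier.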